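What exactly do people mean by "the barrier" of this ring closure, when one saddle point seems to carry so many numbers?

Let us begin with the bonds, read off the labelled drawing: `COc1cccc([N+:6]([C-:7](C)[CH:4]=[CH2:5])=[CH2:9])c1>>COc1cccc([N:6]2[C:7](C)=[CH:4][CH2:5][CH2:9]2)c1`. C9-C5 forms, and no bond breaks as drawn. N6-C9 drops to a single bond, C4-C5 drops to a single bond, and C7-C4 rises to a double bond. Follow the chain C9, N6, C7, C4, C5 and you see that its two ends are the atoms that meet. In the reactant N6 bears a formal positive charge and C7 a formal negative charge; the product bears neither. The product holds a five-membered ring. The step drawn here, read from left to right, is a 1,5-electrocyclisation of a C-vinyl azomethine ylide.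

So two questions stand open. How high is the saddle point above the reactant? And how far does that height move when we change the kind of energy, and then the level?

We need one convention to start from. What follows is electronic energy at ωB97M-V/def2-TZVP on geometries from B3LYP-D3(BJ)/def2-SVP in the gas phase, with each barrier counted from the reactant at its lowest located minimum, wherever nothing else is named. On that convention the closure has a barrier of 10.2 kcal/mol at ωB97M-V/def2-TZVP//B3LYP-D3(BJ)/def2-SVP in the gas phase, in electronic energy, above the reactant at its lowest located minimum.

Now walk along the kinds of energy, one at a time. The next kind brings a barrier of 10.1 kcal/mol at ωB97M-V/def2-TZVP//B3LYP-D3(BJ)/def2-SVP in the gas phase, in electronic energy with zero-point energy, above the reactant at its lowest located minimum. After that you meet a barrier of 9.5 kcal/mol at ωB97M-V/def2-TZVP//B3LYP-D3(BJ)/def2-SVP in the gas phase, in enthalpy, above the reactant at its lowest located minimum. Then comes a barrier of 11.2 kcal/mol at ωB97M-V/def2-TZVP//B3LYP-D3(BJ)/def2-SVP in the gas phase, in free energy (harmonic, 1 atm), above the reactant at its lowest located minimum. A change in the treatment of the low modes brings a barrier of 10.8 kcal/mol at ωB97M-V/def2-TZVP//B3LYP-D3(BJ)/def2-SVP in the gas phase, in free energy (low modes after Grimme, 1 atm), above the reactant at its lowest located minimum. For a dissolved species, the standard state of a free energy is the reference concentration at which that species is taken to be present. Switch the standard state and you have a barrier of 11.2 kcal/mol at ωB97M-V/def2-TZVP//B3LYP-D3(BJ)/def2-SVP in the gas phase, in free energy (harmonic, 1 M), above the reactant at its lowest located minimum. The low-mode treatment on that same standard state gives a barrier of 10.8 kcal/mol at ωB97M-V/def2-TZVP//B3LYP-D3(BJ)/def2-SVP in the gas phase, in free energy (low modes after Grimme, 1 M), above the reactant at its lowest located minimum.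

Now keep the geometries and swap the level. On the geometries optimised at B3LYP-D3(BJ)/def2-SVP, the saddle point's and those of the minima on both sides, the barrier in electronic energy above the reactant at its lowest located minimum in the gas phase comes to 11.5 kcal/mol at B3LYP-D3(BJ)/def2-SVP, 11.4 kcal/mol at M06-2X/6-311+G(d,p), 12.1 kcal/mol at M06-2X/def2-TZVP, 10.3 kcal/mol at ωB97X-D/def2-SVP and 10.2 kcal/mol at ωB97M-V/def2-TZVP. Let us set each of the others beside the level of the geometries, one at a time. Set against B3LYP-D3(BJ)/def2-SVP, M06-2X/6-311+G(d,p)//B3LYP-D3(BJ)/def2-SVP moves the barrier, counted from the reactant at its lowest located minimum, by 0.1 kcal/mol: the two values count as about the same; both barriers are in electronic energy in the gas phase. Next, set against B3LYP-D3(BJ)/def2-SVP, M06-2X/def2-TZVP//B3LYP-D3(BJ)/def2-SVP moves the barrier, counted from the reactant at its lowest located minimum, by 0.6 kcal/mol: the two values count as about the same; both barriers are in electronic energy in the gas phase. Finally, set against B3LYP-D3(BJ)/def2-SVP, ωB97X-D/def2-SVP//B3LYP-D3(BJ)/def2-SVP lowers the barrier, counted from the reactant at its lowest located minimum, by 1.2 kcal/mol; both barriers are in electronic energy in the gas phase.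

That leaves where the step leads, the ring `COc1cccc(N2CCC=C2C)c1`. The closure has a -46.3 kcal/mol reaction energy at B3LYP-D3(BJ)/def2-SVP in the gas phase, in electronic energy, between the minima at the two ends of the path. It also has a -52.1 kcal/mol reaction energy at ωB97M-V/def2-TZVP//B3LYP-D3(BJ)/def2-SVP in the gas phase, in electronic energy, between the minima at the two ends of the path.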